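You asked: what is the barrier of this step, when one saddle point can be quoted as so many different numbers?

Let us read the drawing first: `C[C:4](=[CH2:6])[C:5](Cl)=[CH2:1].FC[CH:8]=[O:3]>>C[C:4]1=[C:5](Cl)[CH2:1][O:3][C@H:8](CF)[CH2:6]1`. A chlorine sits on C5, next to the methylene end C1. A methyl group sits on C4, next to the methylene end C6. The carbonyl carbon C8 carries a fluoromethyl group and is double-bonded to O3. C6-C8 forms and C1-O3 forms. C4-C5 rises to a double bond, while C6-C4, C5-C1 and C8-O3 each drop to a single bond. The product holds a six-membered ring.

The step drawn here, read from left to right, is a hetero-Diels-Alder reaction of a diene with a heterodienophile.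

The forecaster reasoned that the fluoromethyl group would lower the carbonyl acceptor orbital a little. It thought the net push from the methyl group and the chlorine would be small. It expected the barrier of an uncatalysed addition of an aldehyde to a weakly biased diene. The forecaster reasoned that two pi bonds would give way to a strong carbon-oxygen single bond and a carbon-carbon single bond. It expected the loss of the strong carbonyl pi bond to limit a clearly exothermic step.

Now the energies, and first their convention: unless something else is named, barriers are counted from the separated molecules and given in electronic energy, in the gas phase, at ωB97M-V/def2-TZVP//B3LYP-D3(BJ)/def2-SVP. The transition state computed for this step is the exo one.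

We start from the bare electronic energy, where the calculation arrives at a barrier that comes to 23.4 kcal/mol above the separated molecules, in electronic energy at ωB97M-V/def2-TZVP//B3LYP-D3(BJ)/def2-SVP in the gas phase. The blind forecast of 27.0 kcal/mol for the barrier in electronic energy above the separated molecules at ωB97M-V/def2-TZVP//B3LYP-D3(BJ)/def2-SVP in the gas phase came out 3.6 kcal/mol too high.

Zero-point energy comes in next, with a barrier that comes to 25.3 kcal/mol above the separated molecules, in electronic energy with zero-point energy at ωB97M-V/def2-TZVP//B3LYP-D3(BJ)/def2-SVP in the gas phase.

The enthalpy of activation is the heat content of the saddle point minus that of the separated molecules, with zero-point and thermal energy counted in. This kind of energy brings a barrier that comes to 24.5 kcal/mol above the separated molecules, in enthalpy at ωB97M-V/def2-TZVP//B3LYP-D3(BJ)/def2-SVP in the gas phase.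

The next kind is free energy, with a barrier that comes to 38.3 kcal/mol above the separated molecules, in free energy (harmonic, 1 atm) at ωB97M-V/def2-TZVP//B3LYP-D3(BJ)/def2-SVP in the gas phase. Treating the low modes separately leads to a barrier that comes to 38.6 kcal/mol above the separated molecules, in free energy (low modes after Grimme, 1 atm) at ωB97M-V/def2-TZVP//B3LYP-D3(BJ)/def2-SVP in the gas phase. The standard state comes after that, and the harmonic treatment gives a barrier that comes to 36.4 kcal/mol above the separated molecules, in free energy (harmonic, 1 M) at ωB97M-V/def2-TZVP//B3LYP-D3(BJ)/def2-SVP in the gas phase. Its low-mode counterpart is a barrier that comes to 36.7 kcal/mol above the separated molecules, in free energy (low modes after Grimme, 1 M) at ωB97M-V/def2-TZVP//B3LYP-D3(BJ)/def2-SVP in the gas phase.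

Now keep the geometries and change the level: the barrier in electronic energy above the separated molecules in the gas phase, always with the saddle point and the minima on both sides as optimised at B3LYP-D3(BJ)/def2-SVP, comes to 17.1 kcal/mol at B3LYP-D3(BJ)/def2-SVP, 16.2 kcal/mol at B3LYP-D3(BJ)/6-31G(d), 22.2 kcal/mol at M06-2X/6-311+G(d,p), 19.5 kcal/mol at M06-2X/6-31G(d) and 23.4 kcal/mol at ωB97M-V/def2-TZVP. Set beside the geometry's own level, the three others behave as follows. In electronic energy in the gas phase, the change from B3LYP-D3(BJ)/def2-SVP to B3LYP-D3(BJ)/6-31G(d)//B3LYP-D3(BJ)/def2-SVP moves the barrier, counted from the separated molecules, by 0.9 kcal/mol: the two values count as about the same. In electronic energy in the gas phase, the change from B3LYP-D3(BJ)/def2-SVP to M06-2X/6-31G(d)//B3LYP-D3(BJ)/def2-SVP raises the barrier, counted from the separated molecules, by 2.4 kcal/mol. In electronic energy in the gas phase, the change from B3LYP-D3(BJ)/def2-SVP to M06-2X/6-311+G(d,p)//B3LYP-D3(BJ)/def2-SVP raises the barrier, counted from the separated molecules, by 5.1 kcal/mol.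

The continuum media come last. At B3LYP-D3(BJ)/def2-SVP, in electronic energy, a conductor-like polarizable continuum model of acetonitrile in place of the gas phase moves the barrier, counted from the separated molecules, by 0.8 kcal/mol: the two values count as about the same. At B3LYP-D3(BJ)/def2-SVP, in electronic energy, the SMD (solvation model based on density) continuum model of acetonitrile in place of the gas phase moves the barrier, counted from the separated molecules, by 0.3 kcal/mol: the two values count as about the same. At B3LYP-D3(BJ)/def2-SVP, in electronic energy, a conductor-like polarizable continuum model of toluene in place of the gas phase moves the barrier, counted from the separated molecules, by 0.5 kcal/mol: the two values count as about the same. At B3LYP-D3(BJ)/def2-SVP, in electronic energy, the SMD (solvation model based on density) continuum model of toluene in place of the gas phase moves the barrier, counted from the separated molecules, by 0.2 kcal/mol: the two values count as about the same.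

Where does the step lead? The path delivers a reaction energy of -29.2 kcal/mol between the minima at the two ends of the path, in electronic energy at ωB97M-V/def2-TZVP//B3LYP-D3(BJ)/def2-SVP in the gas phase. The geometry's own level gives a reaction energy of -28.1 kcal/mol between the minima at the two ends of the path, in electronic energy at B3LYP-D3(BJ)/def2-SVP in the gas phase. The relaxed molecules give a reaction energy of -32.2 kcal/mol between the separate, relaxed molecules of the two sides, in electronic energy at ωB97M-V/def2-TZVP//B3LYP-D3(BJ)/def2-SVP in the gas phase. The blind forecast of -18.0 kcal/mol for the reaction energy in electronic energy between the separate, relaxed molecules of the two sides at ωB97M-V/def2-TZVP//B3LYP-D3(BJ)/def2-SVP in the gas phase came out 14.2 kcal/mol too high.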